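In `CC(C)/[CH:7]=[S+:6]/[O-:3].CC(=O)OCC[C:1]#[CH:5]>>CC(=O)OCC[C:1]1=[CH:5][O:3][S:6][C@@H:7]1C(C)C`, an isopropyl group and one hydrogen sit on C7 of the sulfur compound, a chain of two methylene groups ending in an acetate ester sits on C1 of the alkyne, and one hydrogen sits on C5. The sulfur compound is a chain of three atoms: C7 is doubly bonded to S6, and S6, with a formal positive charge, bears O3, with a formal negative charge. The alkyne has its triple bond between C1 and C5, at the end of the carbon chain. Two bonds form between the molecules: C7-C1 links the isopropyl-bearing carbon to the chain-bearing alkyne carbon, and O3-C5 links the oxygen to the hydrogen-bearing alkyne carbon. C7-S6 drops to a single bond, and C1-C5 drops to a double bond. New in the product is a five-membered ring that carries no formal charges, with C7 as a stereocentre drawn in one configuration.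

This reaction's class has a card (the numbers of one class's reactions, counted together), which rests on 36 reactions of our own computing; each is, as drawn, a 1,3-dipolar cycloaddition of a sulfine (a thiocarbonyl oxide) to an alkyne; they all pair a thiocarbonyl S-oxide with a terminal alkyne; the card takes, of each reaction, the path that bonds the substituted carbon of the alkyne to the carbon end of the dipole. Electronic energies throughout, at ωB97M-V/def2-TZVP//B3LYP-D3(BJ)/def2-SVP in the gas phase; barriers are measured from the separated molecules. Eight of ten barriers of the card lie between 17.3 kcal/mol and 25.4 kcal/mol; the median is 22.4 kcal/mol. The card checks itself: one member is left out and estimated by the median of the rest, and so each in turn; the mean miss is 3.2 kcal/mol, and for 31% of the members the estimate comes within two kcal/mol. The other members' median gives this reaction 21.8 kcal/mol. Computed, this reaction's barrier comes to 23.0 kcal/mol. This barrier lies inside the span in which eight of ten of the card's barriers lie. The estimate came out 1.2 kcal/mol too low, a miss smaller than the card's mean error of 3.2 kcal/mol. At the saddle point, C7-C1 spans 2.26 Å to 2.40 Å over the card's middle eight tenths, is estimated at 2.32 Å and calculated at 2.27 Å; O3-C5 spans 1.99 Å to 2.11 Å over the card's middle eight tenths, is estimated at 2.05 Å and calculated at 2.11 Å.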